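The question is which bonds change in `[H]/N=C(/C)[N:2](O)[CH2:5][CH3:7]>>[H]/N=C(C)\[N+:2](O)=[C-:5]\[H].[CH4:7]`, and how the barrier of this step stands among those of its class.

In `[H]/N=C(/C)[N:2](O)[CH2:5][CH3:7]`, N2 carries a hydroxyl group, an ethyl group and a carbon that bears a methyl group and an imine nitrogen with one hydrogen. In this step, as in every member of its class, a carbon-hydrogen bond forms, a carbon-carbon bond breaks, a carbon-hydrogen bond breaks and a carbon-nitrogen single bond becomes a double bond; the members are steps that start from one molecule, all from two public data sets and recomputed here. Membership goes by the changing bonds and by which of them share an atom, not by what else the molecule bears; the largest member has 10 non-hydrogen atoms.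

The ethyl group holds both reacting carbons: C5 is its methylene carbon, bound to N2 and bearing H5 and a second hydrogen, and C7 is its methyl carbon, bound to C5. C5-C7 breaks and C5-H5 breaks, and the new bond C7-H5 forms on the methyl carbon. At the saddle point C5, C7 and H5 form a three-membered ring, and N2 lies outside it. C7, with its three original hydrogens and the former H5, is the methane of the products, `C`. The second product is `[H]/[C-:5]=[N+:2](O)/C(C)=N\[H]`. In it C5-N2 rises to a double bond, C5 bears one hydrogen and a formal negative charge, and N2 bears a formal positive charge.

One level throughout, B3LYP-D3(BJ)/def2-SVP, gas phase, geometries and harmonic frequencies included; in this class one molecule passes through the saddle point; each barrier is taken from the minimum at the reactant end of the path. Vibrations keep half a quantum each even at absolute zero: the zero-point energy; its change on the way to the saddle point goes into the barrier. For this step the calculation gives 77.2 kcal/mol in electronic energy and 71.9 kcal/mol with zero-point energy: its correction is -5.3 kcal/mol. The class is counted over 89 steps: their median correction is -5.0 kcal/mol, and four in five of them fall between -5.6 kcal/mol and -4.2 kcal/mol; the step told here lies inside that range. For a further step of the class: its electronic barrier less 5.0 kcal/mol, margin 0.8 kcal/mol: enough in at least four of five counted steps. For this step the median correction gives 72.2 kcal/mol, the computed barrier 71.9 kcal/mol: a gap of 0.3 kcal/mol, inside the margin.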